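A: The forecaster's first thought on seeing `C=[C:5]([CH:2]=O)/[C:3](O)=[CH:9]\N` and `C=[C:5]=[C:3](O)[CH:9](N)[CH:2]=O` was that a formyl carbon should wander across a three-carbon frame.

B: Let me read that frame off the drawing. C2 is the formyl carbon and sits on C5. C5 is joined to C3, which bears the hydroxyl group, and C3 is joined to C9, which bears the amino group.

A: Yes. C5-C2 breaks and C2-C9 forms. In the drawn product C3-C5 rises to a double bond and C3-C9 drops to a single bond. C5 keeps its double bond to the methylene end, so it stands between two double bonds in the product.

B: And the reacting atoms C2, C5, C3 and C9 close a ring of four atoms at the saddle point. What did the forecaster make of the substituents?

A: The forecaster reasoned, mistakenly, that the amino group should make C9 ready to reach for the carbonyl carbon; an amino group on C9 in fact pushes density to the far carbon, C3. On that premise it thought that the hydroxyl group on C3 would push the same way, though the hydroxyl's push towards C9 in fact opposes the amino group's, and it also thought that the carbonyl oxygen could take up density as the new bond develops. The forecaster concluded that this help should bring the climb under that of a plain alkyl shift.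

B: Did it see costs as well?

A: The forecaster argued that the conjugation of the starting material would be given up. It reasoned that the cumulated double bonds of the product should be costly, so the step should run uphill. From that the forecaster inferred that the transition state would be late. It expected the new bond to be the shorter of the two at the saddle point, and it expected the breaking bond to be stretched past the position of a symmetric migration.

B: Then geometry before energy. Where does the migrating carbon start and where does it end?

A: The optimised structures have C5-C2 measuring 1.49 Å at the reactant end of the path and C2-C9 measuring 1.53 Å at the product end of the path.

B: And at the saddle point, for the new bond?

A: There the calculation finds C2-C9 measuring 2.03 Å at the transition state. On that distance, the forecast of 1.98 Å for C2-C9 is 0.05 Å shorter than the calculated value and counts as a hit.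

B: The bond that is given up?

A: The same structure shows C5-C2 measuring 2.05 Å. The forecast of 2.15 Å for C5-C2 is 0.10 Å longer than the calculated value and counts as a hit.

B: Is it a proper saddle point, and does the mode move both bonds?

A: It has a single imaginary frequency of 625i cm-1. Within that mode, of the stretching of the two forming and breaking bonds in the imaginary mode, C2-C9 makes up 48%, and of the stretching of the two forming and breaking bonds in the imaginary mode, C5-C2 makes up 52%.

B: Lengths alone do not say how much bonding is left. What are we counting in?

A: A word on definitions: charges are IAO charges and bond orders are Wiberg bond orders in the IAO basis, at B3LYP-D3(BJ)/def2-SVP. The migrating carbon is tied to both ends, with C2-C9 with a bond order of 0.40 at the transition state and C5-C2 with a bond order of 0.41.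

B: The two bonds of the frame?

A: Computed, they come as C3-C5 with a bond order of 1.22 and C3-C9 with a bond order of 1.20.

B: How far along does that put each changing bond?

A: By bond order, C2-C9 has covered 42% of the way to its product bond order, while C5-C2 has covered 63% of the way to its product bond order. As a single figure, on average the two forming and breaking bonds stand at 53% of their change in bond order.

B: What does that say about the place of the saddle point on the path?

A: The blind forecast that the transition state would be late does not hold: this is a central transition state.

B: Do the charges on the carbons shift on the way up?

A: For the migrating carbon the analysis has C2 with a charge of 0.26 e at the reactant end of the path and C2 with a charge of 0.22 e at the transition state. The carbon it leaves goes from C5 with a charge of -0.06 e at the reactant end of the path to C5 with a charge of -0.17 e at the transition state. The carbon it joins goes from C9 with a charge of -0.07 e at the reactant end of the path to C9 with a charge of -0.10 e at the transition state.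

B: Now the energies. What is the convention?

A: For all of them, unless something else is named, an energy here is an electronic energy at ωB97M-V/def2-TZVP on geometries from B3LYP-D3(BJ)/def2-SVP in the gas phase, and a barrier is counted from the minimum at the reactant end of the path. Between the two ends the calculation gives a reaction energy of 20.6 kcal/mol in electronic energy between the minima at the two ends of the path at ωB97M-V/def2-TZVP//B3LYP-D3(BJ)/def2-SVP in the gas phase.

B: And how high is the climb to the four-atom ring?

A: The saddle point stands for a 68.8 kcal/mol barrier in electronic energy above the minimum at the reactant end of the path at ωB97M-V/def2-TZVP//B3LYP-D3(BJ)/def2-SVP in the gas phase.

B: Set against the forecast?

A: For the height of the climb, the blind forecast of 36.0 kcal/mol for the barrier in electronic energy above the minimum at the reactant end of the path at ωB97M-V/def2-TZVP//B3LYP-D3(BJ)/def2-SVP in the gas phase lies 32.8 kcal/mol under the calculated value.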